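Let us start with what is drawn on the board: `C[CH:9](C)[CH2:3][CH2:5][OH:6]>>C[C:9](C)=[CH2:3].[O:6]=[CH2:5].[H][H]`. On the left, C9 carries two methyl groups and the hydrogen H9, and it is bonded to the methylene C3. C3 is bonded to a second methylene, C5, and C5 carries the hydroxyl group, O6 with its hydrogen H6. So the two hydrogens that matter stand at opposite ends of a short chain, one on C9 and one on O6, and the chain's middle bond is C3-C5.

Now we read across to the right, where three molecules stand. Three bonds break: C9-H9, C3-C5 and O6-H6. One new bond forms, H9-H6. C9-C3 rises to a double bond, and C5-O6 rises to a double bond as well. At the saddle point of this step, the reacting atoms form a ring of six atoms.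

The saddle point and the minima on both sides are optimised at B3LYP-D3(BJ)/def2-SVP in the gas phase. On those structures we then take single points at three other levels: B3LYP/def2-SVP, M06-2X/def2-TZVP and ωB97M-V/def2-TZVP. That leaves us with some open questions. How high is the barrier at the geometry's own level? What does each of the other levels give for it? And what separates the two ends of the path?

A word on the convention for the board: what follows is electronic energy at B3LYP-D3(BJ)/def2-SVP in the gas phase wherever nothing else is named, with each barrier counted from the minimum at the reactant end of the path. For the geometry's own level, the calculation finds a barrier in electronic energy above the minimum at the reactant end of the path at B3LYP-D3(BJ)/def2-SVP in the gas phase that comes to 80.2 kcal/mol. Next on the board we write a barrier in electronic energy above the minimum at the reactant end of the path at B3LYP/def2-SVP//B3LYP-D3(BJ)/def2-SVP in the gas phase that comes to 81.7 kcal/mol. Beneath that goes a barrier in electronic energy above the minimum at the reactant end of the path at M06-2X/def2-TZVP//B3LYP-D3(BJ)/def2-SVP in the gas phase that comes to 88.9 kcal/mol. The last line of this column is a barrier in electronic energy above the minimum at the reactant end of the path at ωB97M-V/def2-TZVP//B3LYP-D3(BJ)/def2-SVP in the gas phase that comes to 88.9 kcal/mol.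

Now the two ends of the path, in the same order of levels. We begin with a reaction energy in electronic energy between the minima at the two ends of the path at B3LYP-D3(BJ)/def2-SVP in the gas phase that comes to 45.5 kcal/mol. The next entry is a reaction energy in electronic energy between the minima at the two ends of the path at B3LYP/def2-SVP//B3LYP-D3(BJ)/def2-SVP in the gas phase that comes to 44.8 kcal/mol. Then we have a reaction energy in electronic energy between the minima at the two ends of the path at M06-2X/def2-TZVP//B3LYP-D3(BJ)/def2-SVP in the gas phase that comes to 48.7 kcal/mol. The column closes with a reaction energy in electronic energy between the minima at the two ends of the path at ωB97M-V/def2-TZVP//B3LYP-D3(BJ)/def2-SVP in the gas phase that comes to 48.4 kcal/mol.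

Back to the barrier, and we take the distance of each level from the geometry's own, in that order again. Set against B3LYP-D3(BJ)/def2-SVP, B3LYP/def2-SVP//B3LYP-D3(BJ)/def2-SVP raises the barrier, counted from the minimum at the reactant end of the path, by 1.5 kcal/mol, both in electronic energy in the gas phase. Then, set against B3LYP-D3(BJ)/def2-SVP, M06-2X/def2-TZVP//B3LYP-D3(BJ)/def2-SVP raises the barrier, counted from the minimum at the reactant end of the path, by 8.7 kcal/mol, both in electronic energy in the gas phase. And finally, set against B3LYP-D3(BJ)/def2-SVP, ωB97M-V/def2-TZVP//B3LYP-D3(BJ)/def2-SVP raises the barrier, counted from the minimum at the reactant end of the path, by 8.7 kcal/mol, both in electronic energy in the gas phase.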